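A forecaster shown `C=CCN1N[C@H](C(=O)N2CCSCC2)[C@@H]2C[C@H]([N@H+:9](Cc3ccc(Cl)s3)[C@@:2](Oc3ccccc3)(OC(C)(C)C)[O-:7])CC[C@@H]21.c1ccc[nH:6][c:11]1=[O:1]>>N1[C@H](C(=O)N2CCSCC2)[C@@H]2C[C@@H](CC[C@@H]2N1CC=C)[N:9]([C@:2](OC(C)(C)C)(Oc1ccccc1)[OH:7])Cc1sc(Cl)cc1.[OH:1][c:11]1[n:6]cccc1` would first think of the pyridone bridging two charged sites. As drawn, the step is a proton relay through 2-pyridone which converts a zwitterionic tetrahedral adduct into the neutral form.

On the left, N9 carries H9 and a formal positive charge, while O7 carries a formal negative charge. N9 and O7 are both bonded to C2, which also bears a phenoxy and a tert-butoxy group. The pyridone holds H6 on its ring nitrogen N6, and O1 is double-bonded to C11. Two bonds form, O7-H6 and H9-O1, and two break, N9-H9 and N6-H6. On the right, N9 is a neutral amine nitrogen, O7 is a hydroxyl oxygen on C2, and the pyridine ring carries a hydroxyl group on C11.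

The forecaster reasoned that opposite charges on atoms bonded to the same carbon would be very costly. It judged that neutralising them should be strongly downhill, even though the pyridone would end as its less favoured tautomer, a ranking that is probably mistaken here, since the gas phase slightly favours the hydroxy form. The forecaster pictured the reactant as hot and poorly stabilised. A strongly exergonic step out of such a reactant should be an easy one, it argued. It also thought that zero-point loss in the stretching modes might bring the free-energy barrier down further.

For the shape of the saddle point, the forecaster reasoned that the naked alkoxide would be by far the strongest base present. H6 should therefore be largely on O7 in the transition state, with a distance only moderately longer than a normal hydroxyl bond. The forecaster reasoned that H9 would be only partly transferred. It expected an early and exergonic transition state to keep H9 closer to N9 than to O1.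

A neural network potential named OrbMol v2 supplied both geometries and energies. Gas-phase free energy (298 K, 1 atm, low modes after Grimme) is meant, counted from the reactant-side minimum, unless said otherwise; at the reactant end the molecules lie together as one complex.

For this relay the calculation returns a barrier of 4.5 kcal/mol. The blind forecast of 2.5 kcal/mol for the barrier lay 2.0 kcal/mol too low. The energy balance of the step is a reaction energy that comes to 1.3 kcal/mol between the path's two minima, with the products still together as one complex. At this level and between these minima, the guess of a strongly downhill step did not hold. The path started from one initial conformer.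

Now the geometry. The two bonds that break appear as N9-H9 measuring 1.04 Å at the reactant end of the path and N6-H6 measuring 1.05 Å at the reactant end of the path. The two that form appear as O7-H6 measuring 1.00 Å at the product end of the path and H9-O1 measuring 0.99 Å at the product end.

The Wiberg bond orders come from GFN2-xTB. Around C2 the transition state has C2-O7 with a bond order of 1.08 in the transition structure and N9-C2 with a bond order of 0.85. On the pyridone side the computed structure has O1-C11 with a bond order of 1.32. The bonds between the two hydrogens and the pyridone atoms show N6-H6 with a bond order of 0.19 and H9-O1 with a bond order of 0.33. Their distances in the same structure are N6-H6 measuring 1.54 Å at the transition state and H9-O1 measuring 1.33 Å in the transition state.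

The hydrogen arriving at the former alkoxide oxygen comes next, with O7-H6 with a bond order of 0.66 and O7-H6 measuring 1.05 Å at the saddle. The guess of 1.08 Å for O7-H6 proved 0.03 Å too long.

The remaining bond is the one between the ammonium nitrogen and its hydrogen, which shows N9-H9 with a bond order of 0.55 and N9-H9 measuring 1.19 Å at the transition state. The forecast of 1.18 Å for N9-H9 lay 0.01 Å too short. The potential was built to copy ωB97M-V with def2-TZVPD. One shift fitted to DFT on steps of this kind lowered the energy of the saddle point by three tenths of a kcal/mol.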